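`CCO[C@@]1(C)C[C@@H:2]2[N:3]=[N:7][C@@:4]1(C)[N:1]=[N:6]2`

Bonds to break in this step: C4-N1 and N6-C2, as drawn in `CCO[C@@]1(C)C[C@@H:2]2[N:3]=[N:7][C@@:4]1(C)[N:1]=[N:6]2>>CCO[C@@]1(C)C[CH:2]=[N:3][N:7]=[C:4]1C.[N:6]#[N:1]`. The step drawn here, read from left to right, is a retro-Diels-Alder loss of dinitrogen from the bicyclic adduct of an azine and an alkene. The product side has its new bond order between atoms already linked in the reactant. Note for later: the reactant is a neutral bicycle, with two bridgehead carbons, C2 and C4, joined by three two-atom bridges. One bridge is the nitrogen pair N1 and N6, double-bonded to each other. The second is the nitrogen pair N3 and N7, also double-bonded. The third is all carbon: a methylene attached to C2, then a carbon bearing an ethoxy group and a methyl group, attached to C4. At the reacting carbons, C2 carries one hydrogen and C4 carries a methyl group. With C4-N1 and N6-C2 gone, the bridge of N1 and N6 becomes one product, dinitrogen, with N1-N6 as its triple bond. On the remaining skeleton, C4-N7 rises to a double bond, C2-N3 rises to a double bond, and N3-N7 drops to a single bond. The other product is a six-membered ring of four carbons and two nitrogens, an azine. By reaction energy is meant the difference between the separate, relaxed molecules of the two sides; the energies are electronic, in the gas phase; one set of geometries, optimised at B3LYP-D3(BJ)/def2-SVP, serves both levels. For this step the calculation gives a reaction energy of -38.6 kcal/mol at B3LYP/def2-SVP and of -33.1 kcal/mol at B3LYP-D3(BJ)/def2-SVP: a shift of +5.5 kcal/mol. For this class (538 counted steps), the shift has its median at +5.4 kcal/mol; +4.8 kcal/mol to +5.9 kcal/mol holds eight of ten; among those counted, this step lies inside that span. Given a further step of the class, the reaction energy at B3LYP-D3(BJ)/def2-SVP is estimated as the one at B3LYP/def2-SVP plus 5.4 kcal/mol, usually to within 0.6 kcal/mol (how far the span above reaches from its median); that margin is on the change of level alone. Applied to this step, the rule turns -38.6 kcal/mol into -33.2 kcal/mol (plus 5.4 kcal/mol); the value computed at B3LYP-D3(BJ)/def2-SVP is -33.1 kcal/mol; 0.1 kcal/mol apart, inside the margin.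

How often such an estimate holds was counted on some computed cases of the class; for further cases it may hold less often.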